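In `c1ccc([N+:4](=[CH2:5])[O-:8])cc1.FC[C:1]#[CH:3]>>FC[C:1]1=[CH:3][O:8][N:4](c2ccccc2)[CH2:5]1`, two bonds have to be made, C5-C1 and O8-C3, and none has to be broken outright: C5-N4 drops to a single bond, and C1-C3 drops to a double bond. One partner is a nitrone, an overall neutral molecule with formal charges on two neighbouring atoms: N4 carries the positive charge and O8, bonded to it, the negative one. A phenyl ring stands directly on N4. The double bond of N4 goes to C5, a methylene end that bears two hydrogens and no other group. The other partner is a terminal alkyne. Its end carbon, C3, bears one hydrogen, and its inner carbon, C1, bears a fluoromethyl group, which places the fluorine on the carbon next to a reacting atom. New in the product is a ring of five atoms in which N4 and O8 carry no formal charge, O8 bears a vinyl carbon, and C5 is a saturated ring carbon between N4 and C1.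

39 reactions that we have computed ourselves make up a card (a summary in numbers, counted over reactions of one class) of this reaction's class: each is, as drawn, a 1,3-dipolar cycloaddition of a nitrone to an alkyne; they all pair a nitrone with a terminal alkyne; where a reaction has more than one path, the card counts the one that bonds the substituted carbon of the alkyne to the carbon end of the dipole. The level is ωB97M-V/def2-TZVP//B3LYP-D3(BJ)/def2-SVP in the gas phase, the energies are electronic, and a barrier counts from the separated molecules. On the card the middle eight tenths of the barriers run from 9.1 kcal/mol to 13.7 kcal/mol, around a median of 11.8 kcal/mol. The card checks itself: one member is left out and estimated by the median of the rest, and so each in turn; the mean miss is 1.8 kcal/mol, and for 62% of the members the estimate comes within two kcal/mol. Without this reaction in the count the card's median, its estimate, is 11.8 kcal/mol. 8.5 kcal/mol is the barrier from this reaction's own calculation. The range of eight in ten of the card's barriers has this one under its lower end. By 3.3 kcal/mol the estimate is too high: a miss larger than the card's mean error, 1.8 kcal/mol. At the saddle point, the card has C5-C1 between 2.16 Å and 2.26 Å in eight of ten reactions and estimates 2.23 Å; calculated: 2.20 Å; the card has O8-C3 between 1.98 Å and 2.12 Å in eight of ten reactions and estimates 2.07 Å; calculated: 2.11 Å.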